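`C[N+:1](=[CH2:8])[N-:7]C(=O)C(F)(F)F.CNC(=O)[CH:4]=[CH2:3]>>CNC(=O)[C@H:4]1[CH2:8][N:1](C)[N:7](C(=O)C(F)(F)F)[CH2:3]1`

`C[N+:1](=[CH2:8])[N-:7]C(=O)C(F)(F)F.C1CC1[CH:4]=[CH2:3]>>C[N:1]1[CH2:8][C@H:4](C2CC2)[CH2:3][N:7]1C(=O)C(F)(F)F`

The pair shown is made of two reactions of a single class: each time, from left to right as drawn, a 1,3-dipolar cycloaddition of an azomethine imine to an alkene.

One group separates the two reactions: C4 of the alkene bears a methylcarbamoyl group in the methylcarbamoyl member and a cyclopropyl group in the cyclopropyl member. The left-hand side of each reaction holds two separate molecules. One of them, the same azomethine imine in both members, has C8 as a methylene carbon doubly bonded to N1, which carries a methyl group and a formal positive charge. N1 is bonded to N7, which carries a formal negative charge and a trifluoroacetyl group. The other molecule is the alkene, in which C4 is doubly bonded to the methylene carbon C3. The right-hand side of each reaction is a single uncharged molecule with a five-membered ring. That ring runs through C4, C8, N1, N7 and C3. The right-hand side has two bonds that the left-hand side lacks: C8-C4 and N7-C3. Two double bonds of the left-hand side are gone: C8-N1 drops to a single bond, and C4-C3 drops to a single bond. The formal charges on N1 and N7 are gone as well. On both sides, the changed group sits directly on C4, an atom whose bonds change. The methylcarbamoyl group is attached there through its carbonyl carbon, the cyclopropyl group through one of its ring carbons.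

Either member's reaction energy is a difference between the separate, relaxed molecules of the two sides: right-hand side less left-hand side; lower means more negative or less positive, and a lower member is named only where the two differ by more than 1.0 kcal/mol; what is compared throughout is the electronic reaction energy in the gas phase; at neither level is a structure relaxed again: reactants and products stand as optimised at B3LYP-D3(BJ)/def2-SVP. At B3LYP-D3(BJ)/def2-SVP the methylcarbamoyl member shows a reaction energy of -46.0 kcal/mol, the cyclopropyl member one of -43.4 kcal/mol: a difference of 2.6 kcal/mol, and the methylcarbamoyl member lies lower. At B3LYP-D3(BJ)/def2-TZVP, -36.5 kcal/mol is computed as the reaction energy of the methylcarbamoyl member, -34.4 kcal/mol as that of the cyclopropyl member: the methylcarbamoyl member is lower in reaction energy by 2.1 kcal/mol. Run the cyclopropyl member's reaction forwards and the methylcarbamoyl member's backwards, on paper: the energy of that exchange is the cyclopropyl member's reaction energy less the methylcarbamoyl member's. Putting B3LYP-D3(BJ)/def2-TZVP in place of B3LYP-D3(BJ)/def2-SVP shifts the methylcarbamoyl member's reaction energy by +9.5 kcal/mol and the cyclopropyl member's by +9.0 kcal/mol: the difference goes from +2.6 kcal/mol to +2.1 kcal/mol, a change of 0.5 kcal/mol. Within the class (288 counted pairs from 303 reactions), the median shift of a reaction energy is 8.8 kcal/mol in size, the median change of a difference 0.5 kcal/mol; eight in ten differences change by 1.1 kcal/mol or less; ranking is possible at B3LYP-D3(BJ)/def2-SVP for 200 pairs: at B3LYP-D3(BJ)/def2-TZVP the ranking comes out the same in 179, opposite in none, too close to call in 21; this pair is one of the pairs counted for the class. On a further pair from this class, carry the difference at B3LYP-D3(BJ)/def2-SVP over unchanged; eight times out of ten the difference at B3LYP-D3(BJ)/def2-TZVP lies within 1.1 kcal/mol of that; of the 200 ranked pairs the ranking survives in 179; one reaction energy alone shifts by 8.8 kcal/mol in the median, at least double the 0.5 kcal/mol of a difference; the counts compare one setting with the other and give no verdict on either level. This pair: a change of 0.5 kcal/mol in the difference, within the 1.1 kcal/mol that covers eight pairs in ten; and the methylcarbamoyl member keeps the lower reaction energy from B3LYP-D3(BJ)/def2-SVP to B3LYP-D3(BJ)/def2-TZVP.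

How often such an estimate holds was counted on some computed cases of the class; for further cases it may hold less often.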